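Notes to self, one ketene and one aldehyde. On the ketene `O=[C:1]=[CH:3]Br`, C3 is the end carbon and bears a bromine and a hydrogen; its neighbour C1 carries the carbonyl oxygen and nothing else. On the aldehyde `C[Si](C)(C)OC[CH:5]=[O:2]`, C5 is the formyl carbon, with one hydrogen on it and O2 doubly bonded to it. Next to C5 sits a methylene carbon, and that methylene carries an oxygen capped by a trimethylsilyl group. The silyl ether therefore stands one carbon away from the formyl carbon. The silicon, its three methyl groups and the oxygen on it take part in none of the bond changes.

The whole reaction as drawn: `O=[C:1]=[CH:3]Br.C[Si](C)(C)OC[CH:5]=[O:2]>>C[Si](C)(C)OC[C@H:5]1[C@@H:3](Br)[C:1](=O)[O:2]1`. The two molecules join into one, and every atom of both reactants is still there in the product. C3-C5 forms and C1-O2 forms, C3-C1 drops to a single bond, and C5-O2 drops to a single bond.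

The product `C[Si](C)(C)OC[C@@H:5]1[O:2][C:1](=O)[C@@H:3]1Br` contains a four-membered ring. Going round it: O2, C1, C3, C5, and back to O2. The bromine stays on C3, now a ring carbon with one hydrogen. The old ketene oxygen stays on C1, which is now the carbonyl carbon of a cyclic ester and carries no hydrogen; O2 is the ring oxygen of that ester. C5 keeps its hydrogen and its methylene, and the silyl ether side chain hangs on the ring at C5, its atoms connected as in the aldehyde. The bromine-bearing carbon and the side-chain-bearing carbon are ring neighbours. C3 and C5 are the two stereocentres of the product, and the drawn structure fixes the configuration at each.

This reaction's class has a card, which rests on 30 reactions of our own computing; each is, as drawn, a [2+2] cycloaddition of a ketene with a carbonyl compound to a beta-lactone, and has a path that joins its two ends; all of them pair a monosubstituted ketene with an aliphatic aldehyde, vary in the group on the ketene's end carbon and in the group on the methylene carbon beside the formyl group, and have a halogen and a group bound through O, N, S or Se as their varied groups. The level is ωB97M-V/def2-TZVP//B3LYP-D3(BJ)/def2-SVP in the gas phase, the energies are electronic, and a barrier counts from the separated molecules. From 10.9 kcal/mol to 19.7 kcal/mol run the middle eight tenths of the card's barriers; the median of all is 16.5 kcal/mol. As an estimate for a member left out, the median of the others has a mean absolute error of 3.2 kcal/mol; for 40% of the members it lies within two kcal/mol. For this reaction the estimate, the median of the other members, is 16.2 kcal/mol. Calculated, the barrier is 17.3 kcal/mol. Against the card's middle eight tenths this barrier lies inside the span. The estimate missed by 1.1 kcal/mol, too low; that is smaller than the card's mean error of 3.2 kcal/mol. At the saddle point, for C3-C5 the card's middle eight tenths run from 2.22 Å to 2.50 Å, the card's estimate is 2.35 Å, the calculated length 2.34 Å; for C1-O2 the card's middle eight tenths run from 1.63 Å to 1.90 Å, the card's estimate is 1.79 Å, the calculated length 1.75 Å. The saddle point is early, judged by how far the bond changes have come.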